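Look with me at what is drawn. `CC[C:7](C)=[N+:4]=[N-:9]` has a methyl and an ethyl group on C7, and N9 at its end carries no group at all. Its partner `c1cncc(C[C:5]#[CH:1])c1` has a hydrogen on C1, and on C5 a methylene that bears the 3-pyridyl ring. In the other member the partner is `FC[C:5]#[CH:1]`, with a fluorine on that methylene. Here is the reaction of the 3-pyridyl member: `CC[C:7](C)=[N+:4]=[N-:9].c1cncc(C[C:5]#[CH:1])c1>>CC[C@:7]1(C)[N:4]=[N:9][C:5](Cc2cccnc2)=[CH:1]1`. C7-C1 forms, N9-C5 forms, and a ring of five atoms closes.

So where is the change? It stands on neither of the atoms that gain a bond: it sits on the methylene next to C5.

What should that do? The forecaster reasoned that donation from the diazoalkane into the empty orbital of the alkyne would govern the addition. A fluorine on the methylene should deplete the triple bond through that one carbon. The 3-pyridyl ring on the methylene should pull too, but its effect at C5 should be weaker. The forecaster reasoned as well that the pyridyl member would recover some of this through dispersion in the transition state. The forecaster concluded that the fluoro member would have the lower barrier, and it judged that the gap would be narrow.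

The setting, unless another is named: electronic energy, ωB97M-V/def2-TZVP//B3LYP-D3(BJ)/def2-SVP, the gas phase, with a barrier measured from the separated molecules. On the order of the two barriers, the blind forecast that the fluoro member would have the lower barrier holds: the barrier in electronic energy above the separated molecules at ωB97M-V/def2-TZVP//B3LYP-D3(BJ)/def2-SVP in the gas phase for the fluoro member, 7.7 kcal/mol, is lower than that for the 3-pyridyl member, 10.2 kcal/mol. The blind forecast of 1.2 kcal/mol for the gap by which the fluoro member would lie below the other, both barriers taken in electronic energy above the separated molecules at ωB97M-V/def2-TZVP//B3LYP-D3(BJ)/def2-SVP in the gas phase, came out 1.3 kcal/mol too small, which counts as a hit. And the effect of the one change, stated directly? The barrier in electronic energy above the separated molecules at ωB97M-V/def2-TZVP//B3LYP-D3(BJ)/def2-SVP in the gas phase of the 3-pyridyl member lies 2.5 kcal/mol above that of the fluoro member.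

Now you go to the transition states. Bond orders are Wiberg bond orders in the IAO basis and charges are IAO charges, at B3LYP-D3(BJ)/def2-SVP. Take N9-C5 to begin with, the new bond at the alkyne carbon next to the changed methylene. What charge sits on that carbon? The calculation has a charge of -0.08 e on C5 at the transition state of the fluoro member, beside a charge of -0.06 e on C5 at the transition state of the 3-pyridyl member.

What about C7-C1, the other new bond, and the remaining reacting atoms? The two members are about the same in the mean share of their change in bond order that the two forming bonds have made, the charge on C7, the charge on N9 and the charge on C1, all at the transition state. How evenly do the two new bonds change? The synchronicity at the transition state of the fluoro member, 0.78, is smaller than that at the transition state of the 3-pyridyl member, 0.84. And where on the path do these structures stand? The transition state is early in both members.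

Where does the step end? The reaction energy in electronic energy between the separate, relaxed molecules of the two sides at ωB97M-V/def2-TZVP//B3LYP-D3(BJ)/def2-SVP in the gas phase for the fluoro member, -62.6 kcal/mol, and that for the 3-pyridyl member, -62.3 kcal/mol, are about the same. One more pair of barriers closes the case: the barrier in electronic energy above the separated molecules at B3LYP-D3(BJ)/def2-SVP in the gas phase for the fluoro member, 4.7 kcal/mol, is lower than that for the 3-pyridyl member, 7.0 kcal/mol.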